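Student: How does the formate group get from one end of this three-carbon unit to the other, and how high is the hill on the way?

Tutor: Start with what the drawing of `C[C@H:6]([C:4]#[CH:2])[O:9][CH:1]=[O:8]` tells you. C6 carries a methyl group, a hydrogen, the alkyne carbon C4 and the ester oxygen O9. C4 is triply bonded to C2, which is a terminal carbon with one hydrogen. O9 is joined to C1, the formyl carbon, and C1 is doubly bonded to O8. In the product `C[CH:6]=[C:4]=[CH:2][O:8][CH:1]=[O:9]` the ester hangs on C2 through O8. So O8-C2 forms and C6-O9 breaks. Within the carbon chain, C4-C2 drops to a double bond and C6-C4 rises to a double bond, which gives the allene. In the ester, O9-C1 rises to a double bond and C1-O8 drops to a single bond. The atoms C6, C4, C2, O8, C1 and O9 close a ring of six at the transition state.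

What would one expect from the structures alone? The forecaster reasoned that nothing leaves and nothing is added, so the path should pass a single saddle point with no intermediate. The forecaster judged reactant and product to be near in energy, so the transition state should sit roughly midway. The forecaster thought that the methyl group on C6 would steady a partial positive charge there and make the loosening of the bond to O9 cheaper. It reasoned that the alkyne carbon C2 would have to leave its straight line, and that this should delay the new bond to O8. On the height, the forecaster expected a cost from stretching a carbon-oxygen single bond and from poor overlap in the ring, which the methyl group should temper slightly.

Now walk along the path. Two conventions come with us: energies are given in electronic energy at B3LYP-D3(BJ)/def2-SVP in the gas phase, unless something else is named, and a barrier is counted from the minimum at the reactant end of the path, and by bond order is meant the Wiberg bond order in the IAO basis. Look at the two oxygen-carbon contacts near the start of the stretch: 6% into the stretch of the path in which the bonds change, the electronic energy at B3LYP-D3(BJ)/def2-SVP in the gas phase stands at 24.1 kcal/mol above the minimum at the reactant end of the path; O8-C2 is 2.18 Å long (bond order 0.09), C6-O9 is 1.50 Å long (0.84). Next, ask where the top lies: the transition state lies at 46% of the stretch of the path in which the bonds change. On the location, the blind forecast that the transition state would be central holds: judged by how far the bond changes have come, the transition state is central. For the top of the hill the calculation gives a barrier of 37.2 kcal/mol in electronic energy above the minimum at the reactant end of the path at B3LYP-D3(BJ)/def2-SVP in the gas phase. Beside it stands a barrier of 40.5 kcal/mol in electronic energy above the minimum at the reactant end of the path at ωB97M-V/def2-TZVP//B3LYP-D3(BJ)/def2-SVP in the gas phase. On the height, the blind forecast of 31.0 kcal/mol for the barrier in electronic energy above the minimum at the reactant end of the path at B3LYP-D3(BJ)/def2-SVP in the gas phase came out 6.2 kcal/mol too low.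

Past the top, keep your eye on the same two contacts and go near the product end: 97% into the stretch of the path in which the bonds change, the electronic energy at B3LYP-D3(BJ)/def2-SVP in the gas phase stands at 16.2 kcal/mol above the minimum at the reactant end of the path; O8-C2 is 1.43 Å long (bond order 0.91), C6-O9 is 2.23 Å long (0.06). How many stages does the change take? Here the blind forecast that the path would run in one stage holds: along the path the bonds change in one stage. That leaves the sequence of the two oxygen-carbon bonds. The calculation finds that O8-C2 is half changed at 46% of the stretch of the path in which the bonds change, and that C6-O9 is half changed at 52% of that stretch. On the sequence, the blind forecast that C6-O9 would change before O8-C2 along the path has the numbers leaning against it: they put O8-C2 ahead, though not by enough on every measure for a firm call.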